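`CC(C)c1cc[c:1]([N:2]=[N+:3]=[N-:5])[n:4]c1>>CC(C)c1cc[c:1]2[n:2][n:3][n:5][n:4]2c1`

`c1coc(-c2cc[c:1]([N:2]=[N+:3]=[N-:5])[n:4]c2)n1>>c1coc(-c2cc[c:1]3[n:2][n:3][n:5][n:4]3c2)n1`

Taken from left to right as drawn, each of the two reactions is an azide-tetrazole ring closure.

Same in both members: a pyridine ring whose carbon C1 carries an azide chain, N2 on C1, then N3, then terminal N5, with ring nitrogen N4 bonded to C1. Left-hand side of each reaction: that open azide, N3 drawn with a positive charge and N5 with a negative one. Right-hand side: a bicyclic compound with no formal charges, a five-membered ring of C1, N2, N3, N5 and N4 fused onto the six-membered ring, the two rings sharing the C1-N4 bond. New on the right: the N4-N5 bond, which closes that ring. Gone: no connection between two atoms; every atom pair bonded on the left is still bonded on the right.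

The one thing changed between members is the group on the six-membered ring: an isopropyl group in the isopropyl member, an oxazol-2-yl group in the oxazol-2-yl member, bonded through its ring carbon between oxygen and nitrogen. It sits on the same ring carbon on both sides of each reaction: one ring atom separates that carbon from N4, two separate it from C1. So it stands on no atom whose bonds change and next to none.

Neither the kind of energy nor the medium changes: each number is an electronic reaction energy in the gas phase; for both members the reaction energy is taken between the reactant and the product, each at its lowest located minimum, right-hand side less left-hand side; lower means further towards the negative; at 1.0 kcal/mol or less apart, two reaction energies are too close to call; the same structures, those optimised at B3LYP-D3(BJ)/def2-SVP, are used at both levels.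

At B3LYP-D3(BJ)/def2-SVP the isopropyl member shows a reaction energy of 0.7 kcal/mol, the oxazol-2-yl member one of 2.1 kcal/mol; the isopropyl member's reaction energy is the lower of the two, by 1.4 kcal/mol.

The isopropyl member's reaction energy at B3LYP-D3(BJ)/def2-TZVP amounts to 0.6 kcal/mol, the oxazol-2-yl member's to 2.2 kcal/mol, so that the isopropyl member lies 1.6 kcal/mol lower.

Run the oxazol-2-yl member's reaction forwards and the isopropyl member's backwards, on paper: the energy of that exchange is the oxazol-2-yl member's reaction energy less the isopropyl member's.

Between B3LYP-D3(BJ)/def2-SVP and B3LYP-D3(BJ)/def2-TZVP the shifts in reaction energy are -0.1 kcal/mol for the isopropyl member, +0.1 kcal/mol for the oxazol-2-yl member; the difference was +1.4 kcal/mol and becomes +1.6 kcal/mol: a change of 0.2 kcal/mol.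

For 447 counted pairs from 391 reactions of the class, 0.1 kcal/mol is the median size of a difference's change, 0.1 kcal/mol that of a reaction energy's shift; in eight pairs out of ten the change is 0.3 kcal/mol or less; ranking is possible at B3LYP-D3(BJ)/def2-SVP for 162 pairs: at B3LYP-D3(BJ)/def2-TZVP the ranking comes out the same in 153, opposite in none, too close to call in 9; this pair was itself counted for the class.

If a pair is a new one of this class, the difference at B3LYP-D3(BJ)/def2-SVP is kept as the estimate at B3LYP-D3(BJ)/def2-TZVP, with 0.3 kcal/mol either way covering eight cases out of ten; the ranking is kept in 153 of 162 ranked pairs; in this class one reaction energy alone shifts no more than a difference changes: 0.1 kcal/mol against 0.1 kcal/mol in the median; whether either level is right in itself, these counts do not say.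

For this pair the rule is off by 0.2 kcal/mol, a miss within the 0.3 kcal/mol that covers eight pairs in ten; and the isopropyl member keeps the lower reaction energy from B3LYP-D3(BJ)/def2-SVP to B3LYP-D3(BJ)/def2-TZVP.

How often such an estimate holds was counted on some computed cases of the class; for further cases it may hold less often.

B3LYP-D3(BJ)/def2-TZVP puts the reaction energies too high: on the same geometries ωB97M-V/def2-TZVP gives -5.3 kcal/mol for the isopropyl member and -3.7 kcal/mol for the oxazol-2-yl member. In electronic energy each step is therefore downhill, not uphill.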